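The bonds that have to change in `C[C:2]1=[CH:8][C@H:5](Oc2ccccc2)[O:6]1>>C[C:2](/[CH:8]=[CH:5]/Oc1ccccc1)=[O:6]` are O6-C5, O6-C2, C8-C5 and C2-C8. The step drawn here, read from left to right, is a four-electron ring opening of a 2H-oxete. The starting molecule, `C[C:2]1=[CH:8][C@H:5](Oc2ccccc2)[O:6]1`, is a four-membered ring of three carbons and one oxygen, with one carbon-carbon double bond inside the ring. C2 carries the methyl group and is joined to O6 by a single bond and to C8 by the ring double bond. C8 carries one hydrogen and links C2 to C5. C5 is the saturated ring carbon: it carries one hydrogen and the phenoxy group, so it holds two oxygens, O6 in the ring and the phenoxy oxygen outside it. C5 is also the one stereocentre of the molecule, drawn with a defined configuration. O6 bridges C5 and C2 and carries nothing else. The phenyl ring and the methyl group stand apart from the change: all four bonds that change lie inside the four-membered ring. Of these four, one breaks: O6-C5 is lost and the ring opens. O6-C2 rises to a double bond, C8-C5 rises to a double bond, and C2-C8 drops to a single bond. The product, `C[C:2](=[O:6])/[CH:8]=[CH:5]/Oc1ccccc1`, is an open chain: C2 is now a ketone carbon, C5 is an alkene carbon that has lost its stereocentre, and the new C8-C5 double bond is drawn trans, with the acetyl group on C8 and the phenoxy group on C5 on opposite sides. Barriers from the reactant at its lowest located minimum, in electronic energy, in the gas phase, on geometries optimised at B3LYP-D3(BJ)/def2-SVP. This step's barrier is 13.5 kcal/mol at B3LYP-D3(BJ)/def2-SVP and 11.3 kcal/mol at B3LYP-D3(BJ)/def2-TZVP: it moves by -2.2 kcal/mol. For that change the class's median is -1.8 kcal/mol over 206 steps computed alike; eight of ten lie between -2.4 kcal/mol and -1.3 kcal/mol; this step lies inside that span. A next step of this class computed alike: its barrier at B3LYP-D3(BJ)/def2-SVP plus the class's median, give or take 0.6 kcal/mol, is what to expect at B3LYP-D3(BJ)/def2-TZVP: it held in eight of ten or more of these steps. This step's own sum, 11.7 kcal/mol, misses its barrier at B3LYP-D3(BJ)/def2-TZVP by 0.4 kcal/mol: within the allowance.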